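Question: for `COc1ccccc1[N+:9](=[CH2:6])[CH-:4]/[CH:10]=[CH:3]\[CH3:8]>>COc1ccccc1[N:9]([CH3:6])/[CH:4]=[CH:10]\[CH:3]=[CH2:8]`, which bonds have to be made and broken, and what is the molecule on each side?

H8-C6 has to be made and H8-C8 has to be broken. The step drawn here, read from left to right, is a [1,6] shift of hydrogen from a methyl group, cis to the dipole on the far carbon of the vinyl group, to the methylene end of a vinyl azomethine ylide, giving an N-methyl-1-aminodiene.

The reactant, `[CH2:6]=[N+:9]([CH-:4]/[CH:10]=[CH:3]\[CH3:8])c1ccccc1OC`, is a neutral molecule with two formal charges: plus on N9 and minus on C4. N9 carries three groups: a phenyl ring with a methoxy group ortho to it, C6 through a double bond, and C4 through a single bond. C6 is a methylene carbon with two hydrogens. C4 bears one hydrogen and is joined to C10, C10 is double-bonded to C3, and C3 holds the methyl carbon C8, whose three hydrogens include H8.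

The product, `[CH2:8]=[CH:3]/[CH:10]=[CH:4]\[N:9]([CH3:6])c1ccccc1OC`, carries no formal charge. N9-C6 drops to a single bond, and C6 becomes a methyl carbon with the former H8 among its three hydrogens. C4-C10 rises to a double bond, drawn with N9 and C3 cis across it. C3-C10 drops to a single bond. C8-C3 rises to a double bond, and C8 becomes a terminal methylene carbon with two hydrogens. The four carbons C4, C10, C3 and C8 form the diene, with N9 on its C4 end.

The comparison is of electronic energies in the gas phase; by reaction energy is meant the difference between the reactant and the product, each at its lowest located minimum; the two levels differ in how the energy is computed, not in the structures: the geometries are those of B3LYP-D3(BJ)/def2-SVP. At B3LYP-D3(BJ)/def2-SVP this step's reaction energy is -26.0 kcal/mol; at ωB97M-V/def2-TZVP it is -29.1 kcal/mol: a shift of -3.1 kcal/mol. Among the 127 steps counted for this class, the shift has its median at -4.5 kcal/mol; -5.7 kcal/mol to -3.3 kcal/mol holds eight of ten; this step is among those counted and lies over that span. With a further step of this class in hand, the reaction energy at ωB97M-V/def2-TZVP is estimated as the one at B3LYP-D3(BJ)/def2-SVP less 4.5 kcal/mol, allowing 1.2 kcal/mol, that span's farthest reach from its median; the margin is on the shift between the two levels alone, not on how accurate either level is. Applied to this step, the rule turns -26.0 kcal/mol into -30.5 kcal/mol (less 4.5 kcal/mol); the calculation at ωB97M-V/def2-TZVP has -29.1 kcal/mol, 1.4 kcal/mol away, outside the margin; taken over unchanged, the value at B3LYP-D3(BJ)/def2-SVP would lie 3.1 kcal/mol from the one at ωB97M-V/def2-TZVP.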